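`C[O:1][C:6]Cl.C[SiH:8](C)c1c(F)c(F)c(F)c(F)c1F`

Bonds to keep track of in this step: C6-Si8 forms, C6-H8 forms, and Si8-H8 breaks. Three changes, all of them at C6 or Si8, with H8 moving from silicon to carbon. The step as drawn: `C[O:1][C:6]Cl.C[SiH:8](C)c1c(F)c(F)c(F)c(F)c1F>>C[O:1][C@@H:6](Cl)[Si:8](C)(C)c1c(F)c(F)c(F)c(F)c1F`. The step drawn here, read from left to right, is an insertion of a singlet carbene into the Si-H bond of a hydrosilane.

Notes on the left side. The carbene is `C[O:1][C:6]Cl`: C6 has two neighbours, O1 and a chlorine atom, and O1 carries a methyl group. The hydrosilane is `C[SiH:8](C)c1c(F)c(F)c(F)c(F)c1F`: Si8 has four neighbours, namely two methyl groups, H8 and a carbon of the ring. That ring has six carbon atoms, and five of them carry a fluorine atom each.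

Notes on the right side. The product is `C[O:1][C@@H:6](Cl)[Si:8](C)(C)c1c(F)c(F)c(F)c(F)c1F`: C6 now has four neighbours, O1, chlorine, Si8 and the former H8, and Si8 keeps its two methyl groups and the ring. The chlorine atom and the methyl group on O1 stay where they are in the drawing, and C6, Si8 and H8 are the three atoms to watch. C6 ends up joined to both atoms of the bond that breaks, so the two new bonds and the broken one all meet in one three-atom set.

Conventions for what comes next. The setting, unless another is named: electronic energy, B3LYP-D3(BJ)/def2-SVP, the gas phase, with a barrier measured from the complex of the two partners. The bond orders are of Wiberg's kind, in the IAO basis.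

Now the path, read from the reactant end onward. For C6 and its distances to Si8 and H8, at 2% of the stretch of the path in which the bonds change, the electronic energy at B3LYP-D3(BJ)/def2-SVP in the gas phase is 2.5 kcal/mol above the complex of the two partners, with C6-Si8 at 2.87 Å (bond order 0.08), C6-H8 at 2.32 Å (0.03), Si8-H8 at 1.48 Å (0.89).

Where does the transition state lie? The transition state is reached at 74% of the stretch of the path in which the bonds change. Judged by how far the bond changes have come at the transition state, 45% on average (under 40% early, over 60% late), the transition state is central; the per cent of the stretch says where it lies on the way, which is another measure. For the transition state the calculation finds an 8.5 kcal/mol barrier above the complex of the two partners, in electronic energy at B3LYP-D3(BJ)/def2-SVP in the gas phase. Right beside that stands a 9.3 kcal/mol barrier above the complex of the two partners, in electronic energy at ωB97M-V/def2-TZVP//B3LYP-D3(BJ)/def2-SVP in the gas phase.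

Which of the bonds at C6 and Si8 has come further at that point? At the transition state, C6-H8 is less advanced than C6-Si8. At the transition state, Si8-H8 is less advanced than C6-Si8.

Do the three bonds change together or one after the other? Along the path C6-H8 lags behind C6-Si8, and along the path C6-Si8 changes before Si8-H8. Along the path the bonds change in one stage.

At which point of the stretch does each bond reach half of its change? C6-Si8 reaches half of its change at 64% of the stretch of the path in which the bonds change; C6-H8 reaches half of its change at 81% of that stretch; Si8-H8 reaches half of its change at 79% of that stretch.

Where does H8 stand further along the stretch? At 97% of the stretch of the path in which the bonds change, the electronic energy at B3LYP-D3(BJ)/def2-SVP in the gas phase is 12.7 kcal/mol below the complex of the two partners, with C6-Si8 at 1.93 Å (bond order 0.78), C6-H8 at 1.16 Å (0.87), Si8-H8 at 2.02 Å (0.07). The point at 97% of that stretch is not the path's end: its energy stands 48.4 kcal/mol above the minimum at the product end of the path. The calculation gives a -61.1 kcal/mol reaction energy between the minima at the two ends of the path, in electronic energy at B3LYP-D3(BJ)/def2-SVP in the gas phase.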